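I start with the drawings. The first reaction is `C(O[C:6]#[CH:8])[NH:9][CH2:4][CH3:10]>>C1O[C:6](=[CH2:8])[NH:9]1.[CH2:10]=[CH2:4]`, and the second reaction is `[H]/N=[C:5](/C(C)C)[CH2:12][C:13](=[O:11])[NH:15]C>>[H]/N=[C:5](/C(C)C)[NH:15]C.[O:11]=[C:13]=[CH2:12]`. Which barrier stands higher, that of the ethynyl ether that ends as a ring and ethene, or that of the amide that ends as an amidine and ketene?

I take the first reaction now and read along the chain. The reactant is `[CH:8]#[C:6]OC[NH:9][CH2:4][CH3:10]`. At one end stands a terminal alkyne. C8 is its outer carbon and carries one hydrogen. C6 is its inner carbon and is bonded to the oxygen. That oxygen is bonded to an unlabelled methylene, and this methylene is bonded to N9. N9 is a secondary amine nitrogen. It bears a hydrogen and an ethyl group. C4 is the methylene of the ethyl group, and C10 is its methyl carbon. H10 is one of the hydrogens on C10. I commit to that reading.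

Now the changes, bond by bond. C4-N9 breaks. N9-C6 forms, and the nitrogen has a new carbon partner. At the other end of the chain H10 moves: C10-H10 breaks and C8-H10 forms. C4 and C10 are left with each other. C4-C10 rises to a double bond. These two carbons leave as ethene, `[CH2:10]=[CH2:4]`. C6-C8 is drawn as a triple bond in the reactant and as a double bond in the product. What remains is `[CH2:8]=[C:6]1[NH:9]CO1`. Its ring holds four atoms: the unlabelled methylene, the oxygen, C6 and N9. C8 stands outside that ring, a methylene end on C6. I trace the reacting atoms at the transition state: C8, H10, C10, C4, N9, C6. They form a ring of six atoms. The alkyne and the ethyl group are gone at the end. A ring and ethene are new.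

Now the second reaction. The reactant is `[H]/N=[C:5](\[CH2:12][C:13](=[O:11])[NH:15]C)C(C)C`. C5 is an imine carbon. It carries the imine nitrogen with its hydrogen, an isopropyl group and the methylene C12. C12 is bonded to C13, the carbonyl carbon of an amide. O11 is the carbonyl oxygen. N15 is the amide nitrogen, and it bears a hydrogen and a methyl group.

The changes sit on the chain between C5 and N15. C12-C5 breaks. N15-C13 breaks. N15-C5 forms. C12-C13 rises to a double bond. The double bond to O11 is drawn on both sides. Out comes ketene, `[CH2:12]=[C:13]=[O:11]`, with C12, C13 and O11 in a row. What remains is `[H]/N=[C:5](\[NH:15]C)C(C)C`, an amidine. C5 now holds the imine nitrogen, the isopropyl group and N15. At the transition state C5, C12, C13 and N15 form a ring of four atoms, and O11 stands outside it. None of the hydrogens is labelled here. The drawing shows no bond to hydrogen forming or breaking.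

I set the two drawings next to each other. In each reaction a nitrogen trades one carbon partner for another. In each a small unsaturated molecule of two carbons leaves, and a new carbon-carbon double bond sits in it. Now the contrasts. The carbon that the nitrogen joins is an alkyne carbon in one drawing and an imine carbon in the other. One reaction ends with a new ring, and the other ends with open chains. A hydrogen travels in one drawing, and in the other every hydrogen stays on its atom. Much else differs too, from the oxygen in the one chain to the isopropyl group on the other. Side by side, in the first reaction a hydrogen is among the atoms whose bonds form or break, in the second reaction none is; both start from one molecule and end as more than one; the two are paired because their electronic barriers lie within 5.0 kcal/mol, their heavy atoms within three, they share no molecule and are not of one class.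

All barriers here stand at ωB97M-V/def2-TZVP on geometries from B3LYP-D3(BJ)/def2-SVP in the gas phase; each barrier is counted from the minimum at the reactant end of the path. Temperature 298.15 K; zero-point and thermal terms from a frequency calculation at B3LYP-D3(BJ)/def2-SVP.

From electronic energy to free energy, the first reaction's barrier in kcal/mol reads 72.2 (electronic energy), 68.5 (zero-point energy added), 67.6 (enthalpy), 69.8 (free energy, harmonic, 1 atm), 69.4 (free energy, low modes after Grimme, 1 M).

The second reaction's barrier in kcal/mol: electronic energy 76.3; with zero-point energy 73.9; enthalpy 73.5; free energy (harmonic, 1 atm) 76.1; free energy (low modes after Grimme, 1 M) 74.9.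

A move of the standard state from 1 atm to 1 M changes neither free-energy barrier: one species goes in and one saddle point comes out in each reaction. Apart from the standard state, the last step moves the first reaction's barrier by -0.4 and the second's by -1.2 kcal/mol: the low modes' treatment after Grimme.

The second reaction's barrier is the higher in both: by 4.1 kcal/mol in electronic energy and by 5.5 kcal/mol in free energy (low modes after Grimme, 1 M), a gap wider by 1.4 kcal/mol. Zero-point energy gives -1.3, the step to enthalpy -0.5, the step to free energy -0.4 and the last step +0.8 kcal/mol to the first reaction's barrier less the second's; a plus raises the first reaction's barrier against the second's. Of the four steps zero-point energy moves the gap most; that step leads in 81 of every 100 pairs of this kind (a hydrogen at the changing bonds in one reaction alone; both from one molecule to more than one) chosen as this one is, computed alike, in which one step leads at all; what zero-point energy gives, the last step takes back in part. Adding zero-point energy moves the first reaction's barrier by -3.7 and the second reaction's by -2.4 kcal/mol: the first reaction's step is the lower.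

C10-H10 sits at the methyl end of the ethyl group on N9 and breaks in the reaction as drawn. As drawn, the first reaction starts with nine bonds to hydrogen, the second with fourteen. The first reaction has nine modes above 2,500 cm-1 in the reactant and eight at the saddle point; the second has fourteen and fourteen; in both the first count equals the number of bonds to hydrogen atoms; in the first reaction one bond to hydrogen breaks, C10-H10, and one such mode is missing at the saddle point; in the second reaction none breaks and none is missing. The modes above 2,500 cm-1 move the first reaction's barrier by -4.7 and the second's by +0.6 kcal/mol: the first reaction's part is the lower; all other modes together move the first's by +1.0 and the second's by -3.0 kcal/mol. As in 82 of 100 pairs of this kind, the reaction with a hydrogen among the atoms whose bonds form or break has the lower zero-point step; this share is counted over all pairs of the kind, and asks only which zero-point step is the lower. The modes above 2,500 cm-1 are the stretches of the bonds to hydrogen; in the first reaction the hydrogen whose bond breaks has no such stretch at the saddle point, and that stretch's zero-point energy comes off the barrier; of the gap of 5.3 kcal/mol that the modes above 2,500 cm-1 put between the two zero-point steps, all other modes together close 4.0 kcal/mol again.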